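Which groups sit on the reacting atoms? The two rings are `O[c:5]1[cH:4][nH:1][cH:6][n:7]1` and `[cH:5]1[cH:4][nH:1][cH:6][n:7]1`, each a five-membered ring with two nitrogen atoms. In both, C4 bears H4 and is bonded to C5 and to N1, which has a hydrogen of its own. C5 lies between C4 and N7. The one change is on C5: a hydroxy group in one member, a hydrogen in the other. C5 is an atom that receives a new bond, so the varied group stands directly on a reacting atom.

What must happen to the bonds? Written with labels, the hydroxy member is `O[c:5]1[n:7][cH:6][nH:1][cH:4]1>>O[C@H:5]1[N:7]=[CH:6][NH+:1]=[C-:4]1`. C4-H4 breaks and C5-H4 forms. In the product C5 has four single bonds, C4 is drawn with a formal negative charge and N1 with a formal positive one. At the saddle point C4, C5 and H4 make a ring of three atoms.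

What would one expect of the hydroxy group? The forecaster reasoned that H4 would behave as a proton given up by C4 and taken up by C5. It reasoned, mistakenly, that the oxygen lone pair would make C5 a better acceptor for that proton; as in an enol, that lone pair enriches the neighbouring carbon, C4, instead. The forecaster thought that the loss of conjugation between oxygen and the ring in the product would offset part of this supposed gain. The forecaster concluded that the hydroxy member would have the lower barrier, and it expected the gap to be moderate.

How are the energies counted? Here what follows is electronic energy at ωB97X-D3/def2-TZVP in the gas phase wherever nothing else is named, with each barrier counted from the reactant as the data set optimised it. The energies at ωB97X-D3/def2-TZVP are those of the data set of Grambow, Pattanaik and Green; the set checked for each saddle point that the motion of the imaginary mode fits the bonds that change and reports no path followed down from any of them; bond orders, charges and any energy named at B3LYP-D3(BJ)/def2-SVP are ours, on the data set's geometries.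

Which member has which barrier? In the calculation the blind forecast that the hydroxy member would have the lower barrier does not hold: the barrier in electronic energy at ωB97X-D3/def2-TZVP in the gas phase (above the reactant as the data set optimised it) for the hydroxy member, 67.0 kcal/mol, is higher than that for the hydrogen member, 63.3 kcal/mol. As for the size of the difference, the blind forecast of 3.0 kcal/mol for the gap by which the hydroxy member would lie below the other, both barriers taken in electronic energy at ωB97X-D3/def2-TZVP in the gas phase (above the reactant as the data set optimised it), came out 6.7 kcal/mol too large. Set side by side, the barrier in electronic energy at ωB97X-D3/def2-TZVP in the gas phase (above the reactant as the data set optimised it) of the hydroxy member lies 3.7 kcal/mol above that of the hydrogen member.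

What does the bond to the substituted carbon look like at the saddle point? The optimised structures say that C5-H4 at the transition state of the hydrogen member, 1.27 Å, is longer than that bond at the transition state of the hydroxy member, 1.23 Å. For how far a bond has changed, the bond orders are of Wiberg's kind, in the IAO basis, at B3LYP-D3(BJ)/def2-SVP on the data set's geometries. By that measure the share of its change in bond order that C5-H4 has made at the transition state of the hydroxy member, 65%, is larger than that at the transition state of the hydrogen member, 54%.

And within each member? For the hydroxy ring C4-H4 and C5-H4 are about equally far along at the transition state of the hydroxy member, and the transition state of the hydroxy member is late. For the parent ring C4-H4 and C5-H4 are about equally far along at the transition state of the hydrogen member, and the transition state of the hydrogen member is central.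

Where does the step come out in energy? Computed for both members, the reaction energy in electronic energy at ωB97X-D3/def2-TZVP in the gas phase (between the two sides as the data set optimised them) for the hydrogen member, 49.5 kcal/mol, is lower than that for the hydroxy member, 59.4 kcal/mol.

Now the bond that breaks, C4-H4. In bond order the share of its change in bond order that C4-H4 has made at the transition state of the hydroxy member, 69%, is larger than that at the transition state of the hydrogen member, 58%. In length C4-H4 at the transition state of the hydrogen member, 1.35 Å, is shorter than that bond at the transition state of the hydroxy member, 1.47 Å.

Does the C4-H4 distance go along with the barrier here?

In this pair the lower barrier in electronic energy at ωB97X-D3/def2-TZVP in the gas phase goes with the shorter C4-H4 distance at the transition state.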